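Begin at the reactant end of the path, before any bond has started to change. Put the reaction in front of you: `C[C:8]1(C)[C:6](=O)[O:2][C@H:3]1C1CCC1>>C[C:8](C)=[CH:3]C1CCC1.O=[C:6]=[O:2]`. As drawn, from left to right, this step is a loss of carbon dioxide from a beta-lactone ([2+2] cycloreversion to an alkene).

What do you have on the left? One molecule, and at its heart a four-membered ring of three carbons and one oxygen. Walk round that ring with me. C8 is a quaternary carbon: it carries two methyl groups, and its neighbours in the ring are C6 and C3. C6 is the carbonyl carbon: it holds one oxygen by a double bond outside the ring, and its other ring neighbour is O2. O2 is the ring oxygen, joined to C6 and C3. C3 closes the circuit: it carries one hydrogen and a cyclobutyl group, and it is the one stereocentre drawn in the molecule. That cyclobutyl group is a second four-membered ring, this one all carbon. Its atoms carry no labels, and none of its bonds is on the list of bonds that change.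

What must happen to get from the left side to the right? Two bonds of the lactone ring break, C8-C6 and C3-O2, and they are opposite sides of that ring. The two remaining sides change as well: C8-C3 rises to a double bond, and O2-C6 rises to a double bond. One molecule has become two.

What do you have on the right? C8 and C3 are now the two carbons of an alkene. C8 still bears its two methyl groups, and C3 still bears its hydrogen and its cyclobutyl group, so three carbon groups and one hydrogen sit on that double bond. C3 is no longer a stereocentre. C6 now stands between two doubly bonded oxygens, O2 and the former carbonyl oxygen, and that is the carbon dioxide.

Now take the point between these two ends. How far have the two breaking bonds come at the saddle point, and where does this step stand among its like?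

How far a bond has come means the share that it has made of its change in Wiberg bond order between the path's two ends; energies are electronic, at B3LYP-D3(BJ)/def2-SVP, in the gas phase, counted from the minimum at the reactant end of the path. 35.5 kcal/mol is the barrier, -13.7 kcal/mol the reaction energy. The saddle point in numbers: C8-C6 1.78 Å (bond order 0.55) and C3-O2 2.16 Å (bond order 0.19). 59%: so far, on the mean, the two breaking bonds have come at the saddle point; over 142 steps of the class, computed alike, the median is 59%, and the middle eight tenths run from 57% to 60%: this step lies at that median. Of these steps the half with a reaction energy of -14.7 kcal/mol or under has its saddle points at a median of 59%, the other half at 59%: within a point of each other: in this class the two halves do not part; this step is of the less downhill half. Three classes, computed alike and ordered by their median reaction energies, each with that median and, behind it, the median of how far the bonds have come at its saddle points: a 1,3-dipolar cycloaddition of an azomethine imine to an alkene, 120 steps: -37.5 kcal/mol, 31%; this step's class, 142 steps: -14.7 kcal/mol, 59%; a retro-hetero-Diels-Alder loss of carbon dioxide from a 3,6-dihydro-2-pyranone to a diene, 409 steps: -0.4 kcal/mol, 53%. In 0 of every 100 steps of this step's class the bond that stands in C8-C6's place is further along at the saddle point than the one in C3-O2's, in 98 the other way round; in 2 the two are level or no call can be made; in this step C3-O2 is the further along. Eight of ten or more of the steps of this step's class keep within 2 points of its median; allow for as much on a next step of the class.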